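`Clc1ccc(/[CH:7]=[S+:6]/[O-:9])cc1.C[C:5]#[CH:1]`

Let us start with what has to be made and what has to go. C7-C1 forms and O9-C5 forms: those are the two new bonds, and each of them ends on a carbon of the alkyne. C7-S6 drops to a single bond, and C1-C5 goes from the triple bond of the alkyne to the double bond of the ring. Nothing is cut off in this reaction: every atom of both partners ends up in the one product. For the methyl member the whole change is `Clc1ccc(/[CH:7]=[S+:6]/[O-:9])cc1.C[C:5]#[CH:1]>>C[C:5]1=[CH:1][C@H:7](c2ccc(Cl)cc2)[S:6][O:9]1`.

Let us walk around the new ring on the board. We start at S6, step to O9, on to C5, on to C1, on to C7, and back to S6. That makes five atoms in the drawn product ring. Those five are also the reacting atoms, and at the transition state they form a ring of five. C7 ends up with four single bonds: to its hydrogen, to the chlorophenyl ring, to S6 and to C1. C1 keeps its hydrogen. As drawn, `[O-:9]/[S+:6]=[CH:7]/c1ccc(Cl)cc1` carries a formal plus on S6 and a formal minus on O9, and the drawn product carries neither.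

What stays fixed in all five members? The partner `[O-:9]/[S+:6]=[CH:7]/c1ccc(Cl)cc1` is one and the same molecule throughout. The alkyne brings its hydrogen-bearing end, C1, to C7, and its other end, C5, to O9. What varies is the group on C5. That group sits directly on a reacting atom in every member, and in the product it stands on the ring carbon next to O9.

We can sort the members by the atom that C5 is joined to. Three of them join C5 to a carbon: the methyl group in `[CH:1]#[C:5]C`, the 3-furyl ring in `[CH:1]#[C:5]c1ccoc1` and the 2-thienyl ring in `[CH:1]#[C:5]c1cccs1`. Those two rings are five-membered. The 2-thienyl ring has its sulfur right next to the carbon attached to C5, and the 3-furyl ring has one carbon between the attached carbon and its oxygen. In the other two, `[CH:1]#[C:5]Cl` and `[CH:1]#[C:5]Br`, the chloro and bromo substituents are single atoms bonded straight to C5.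

That leaves us with three questions on the board. How high is the barrier for each member? Which quantity moves from member to member along with that barrier? And what does the transition state look like in each case?

We begin with the heights, and a word on the scale we use: energies are given in electronic energy at ωB97M-V/def2-TZVP//B3LYP-D3(BJ)/def2-SVP in the gas phase, unless something else is named, and a barrier is counted from the separated molecules. Our three members with a carbon on C5 come up now. The barrier in electronic energy above the separated molecules at ωB97M-V/def2-TZVP//B3LYP-D3(BJ)/def2-SVP in the gas phase for the methyl member, 18.3 kcal/mol, and that for the 3-furyl member, 18.2 kcal/mol, are about the same. Next to these two goes a barrier for the 2-thienyl member of 17.9 kcal/mol in electronic energy above the separated molecules at ωB97M-V/def2-TZVP//B3LYP-D3(BJ)/def2-SVP in the gas phase. The remaining pair comes next. The barrier in electronic energy above the separated molecules at ωB97M-V/def2-TZVP//B3LYP-D3(BJ)/def2-SVP in the gas phase for the chloro member, 19.4 kcal/mol, and that for the bromo member, 19.3 kcal/mol, are about the same. Over the whole series the calculation has a range of 1.5 kcal/mol between the lowest and the highest value of the barrier in electronic energy above the separated molecules at ωB97M-V/def2-TZVP//B3LYP-D3(BJ)/def2-SVP in the gas phase in the series. Beside it we note a range of 3.0 kcal/mol between the lowest and the highest value of the barrier in electronic energy above the separated molecules at B3LYP-D3(BJ)/def2-SVP in the gas phase in the series.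

Now the reaction energies. On the board we write a reaction energy for the methyl member of -53.5 kcal/mol in electronic energy between the separate, relaxed molecules of the two sides at ωB97M-V/def2-TZVP//B3LYP-D3(BJ)/def2-SVP in the gas phase. Beside it goes a reaction energy for the 3-furyl member of -53.8 kcal/mol in electronic energy between the separate, relaxed molecules of the two sides at ωB97M-V/def2-TZVP//B3LYP-D3(BJ)/def2-SVP in the gas phase. Then comes a reaction energy for the 2-thienyl member of -53.3 kcal/mol in electronic energy between the separate, relaxed molecules of the two sides at ωB97M-V/def2-TZVP//B3LYP-D3(BJ)/def2-SVP in the gas phase. The chloro case gives a reaction energy for the chloro member of -57.7 kcal/mol in electronic energy between the separate, relaxed molecules of the two sides at ωB97M-V/def2-TZVP//B3LYP-D3(BJ)/def2-SVP in the gas phase. The final entry is a reaction energy for the bromo member of -56.7 kcal/mol in electronic energy between the separate, relaxed molecules of the two sides at ωB97M-V/def2-TZVP//B3LYP-D3(BJ)/def2-SVP in the gas phase. Does the reaction energy go along with the barrier here?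

Among the five members, in every pair that differs in both, the lower barrier in electronic energy above the separated molecules at ωB97M-V/def2-TZVP//B3LYP-D3(BJ)/def2-SVP in the gas phase goes with the higher reaction energy between the separate, relaxed molecules of the two sides.

Now we turn to the saddle point itself. For what comes next, the charges are IAO charges and the bond orders are of Wiberg's kind, in the IAO basis, at B3LYP-D3(BJ)/def2-SVP. Where along the path does it stand? The transition state is early in all five members. How far have the two new bonds come in each member? On average the two forming bonds stand at 30% of their change in bond order at the transition state of the methyl member; on average the two forming bonds stand at 31% of their change in bond order at the transition state of the 3-furyl member; on average the two forming bonds stand at 30% of their change in bond order at the transition state of the 2-thienyl member. For the two remaining members, on average the two forming bonds stand at 28% of their change in bond order at the transition state of the chloro member, and on average the two forming bonds stand at 28% of their change in bond order at the transition state of the bromo member.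

Next we read the distances across the two gaps of the ring. We take the carbon-carbon contact, from C7 of the partner to C1 of the alkyne: in rising order of the length of C7-C1 at the transition state: the 2-thienyl member, 2.06 Å, and the 3-furyl member, 2.07 Å, about the same; the methyl member, 2.14 Å; the bromo member, 2.21 Å, and the chloro member, 2.22 Å, about the same. Then we take the carbon-oxygen contact, from O9 to C5, the atom with the varied group: in rising order of the length of O9-C5 at the transition state: the bromo member, 2.19 Å, and the chloro member, 2.19 Å, about the same; the methyl member, 2.24 Å; the 3-furyl member, 2.36 Å; the 2-thienyl member, 2.42 Å. Does the O9-C5 distance go along with the barrier here?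

Among the five members, in every pair that differs in both, the lower barrier in electronic energy above the separated molecules at ωB97M-V/def2-TZVP//B3LYP-D3(BJ)/def2-SVP in the gas phase goes with the longer O9-C5 distance at the transition state.

Next come the two members that carry a five-membered ring on C5. C7-C1 is further along than O9-C5 at the transition state of the 2-thienyl member. The other ring gives a statement of its own: at the transition state of the 3-furyl member, O9-C5 is less advanced than C7-C1. How evenly do the bonds change across all five members? In rising order of the synchronicity at the transition state: the 2-thienyl member, 0.62; the 3-furyl member, 0.68; the methyl member, 0.79; the bromo member, 0.85, and the chloro member, 0.85, about the same.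

The charges are the last thing we put on the board, on the two atoms that meet in O9-C5. We take O9 to begin with: in rising order of the charge on O9 at the transition state: the 2-thienyl member, -0.75 e, and the 3-furyl member, -0.74 e, and the methyl member, -0.73 e, about the same; the bromo member, -0.70 e, and the chloro member, -0.70 e, about the same. At the other end of that contact we write C5 with a charge of 0.07 e at the transition state of the methyl member, C5 with a charge of 0.05 e at the transition state of the 3-furyl member and C5 with a charge of 0.03 e at the transition state of the 2-thienyl member. The two remaining entries are C5 with a charge of -0.04 e at the transition state of the chloro member and C5 with a charge of -0.10 e at the transition state of the bromo member. Does the charge on C5 go along with the barrier here?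

Among the five members, in every pair that differs in both, the lower barrier in electronic energy above the separated molecules at ωB97M-V/def2-TZVP//B3LYP-D3(BJ)/def2-SVP in the gas phase goes with the more positive charge on C5 at the transition state.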